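The forecaster could see the drawn structures, the bonds that change and the setting of the calculation; it could see no number from that calculation. The drawing is all a chemist has at this stage, so here it is: `Fc1ccc(/[N:7]=[CH:1]\c2cc3ccsc3s2)cc1.O=[C:8]([C@@H]1CCC[N:5]1[C:4]1=[CH:9]COCC1)[OH:2]>>O=[C:8]([C@@H]1CCC/[N+:5]1=[C:4]1\CCOC[C@@H:9]1[C@@H:1](c1cc2ccsc2s1)[NH:7]c1ccc(F)cc1)[O-:2]`. As drawn, the step is an addition of a proline enamine to an imine. The calculation used OrbMol v2, a neural network potential.

On the left stand two molecules. The substrate `Fc1ccc(/[N:7]=[CH:1]\c2cc3ccsc3s2)cc1` has a fluorophenyl group on N7 and the fused sulfur rings on C1, with a double bond between N7 and C1. The pyranone proline enamine `O=[C:8]([OH:2])[C@@H]1CCC[N:5]1[C:4]1=[CH:9]COCC1` carries a six-membered ring with one oxygen in it and a five-membered proline ring. Its N5 sits on C4, C4 is double-bonded to C9, and the acid group on the proline ring holds H2 on O2. Two bonds form, C1-C9 and N7-H2, and H2-O2 breaks. In the product C4-C9 and N7-C1 are drawn as single bonds, and N5-C4 is drawn as a double bond. N5 bears a positive formal charge and O2 a negative one.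

The forecaster reasoned that C9 would attack C1 while the acid would hand H2 to N7. It pictured a compact cyclic transition state. The forecaster expected charge separation to be costly in the gas phase, so the proton transfer should quench the negative charge growing on N7. It argued that N7 would be much more basic than the carboxylate. The forecaster expected the proton to be partly transferred at the saddle point and shared between N7 and O2. It pictured a fairly central to slightly late transition state, and it expected C1-C9 to have a matching length. For the height, the forecaster reasoned that the partners would lie together below the separated molecules in electronic energy, which would keep the electronic part of the barrier down. It argued that joining two molecules into one ordered cyclic structure should cost free energy, and it reasoned that this cost would come on top of the electronic part.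

Now for the calculation, where all is gas phase and free energy (Grimme, 1 M), with the separated molecules as the zero, where nothing else is named.

The overall step comes with a 9.2 kcal/mol reaction energy between the separate, relaxed molecules of the two sides. Only one starting conformer was followed. For the saddle point, the calculation has a 22.0 kcal/mol barrier. The blind forecast of 17.0 kcal/mol for the barrier came out 5.0 kcal/mol too low. One correction fitted to DFT is in the numbers, the saddle point lowered by three tenths of a kcal/mol.

Now the carbon-carbon bond. The optimised saddle point has C1-C9 at 2.17 Å at the transition state. For this distance, the forecast of 2.05 Å for C1-C9 came out 0.12 Å too short, which counts as a hit. The product has C1-C9 at 1.59 Å at the product end of the path.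

The electrons around that bond can be read next, and bond orders are Wiberg's, from GFN2-xTB. The saddle point carries a bond order of 0.37 for C1-C9 at the transition state. The two bonds drawn double in the reactants show a bond order of 1.33 for C4-C9 and a bond order of 1.33 for N7-C1. At N5 and O2 the calculation has a bond order of 1.40 for N5-C4 and a bond order of 1.48 for O2-C8.

That leaves the proton. The acid in the reactant has H2-O2 at 0.99 Å at the reactant end of the path. The saddle point has H2-O2 at 1.88 Å at the transition state, with a bond order of 0.04 for H2-O2. On the nitrogen side the same structure shows a bond order of 0.85 for N7-H2 and N7-H2 at 1.03 Å. The forecast of 1.25 Å for N7-H2 came out 0.22 Å too long. The potential learned from ωB97M-V/def2-TZVPD.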